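Start with what you can read off the drawing, the groups around the reacting atoms: `CCC[C-:2]([CH:5]=[CH2:6])[N+:9]#[C:3]C>>CCC[C:2]1=[CH:5][CH2:6][C:3](C)=[N:9]1`. What do you see at C3? A methyl group, and a triple bond to N9, which bears a positive charge. And at C2? A negative charge, a propyl group and the vinyl group made up of C5 and C6. As drawn, from left to right, this step is a 1,5-electrocyclisation of a C-vinyl nitrile ylide. The reactant, then, is an open chain with two formal charges. What is the product? A neutral five-membered ring of C2, C5, C6, C3 and N9. Which bond is new? C3-C6 forms, and this bond closes the ring. Does any bond break, as drawn? None does. Look instead at the bonds whose drawn order changes: C5-C6 drops to a single bond, and C2-C5 rises to a double bond. You will also see that C3 and N9 share a triple bond on the reactant side and a double bond on the product side. For both reaction energies the reactant side's energy is taken off the product side's: a difference between the reactant and the product, each at its lowest located minimum; the geometries, the harmonic frequencies and the energies all come from one level, B3LYP-D3(BJ)/def2-SVP in the gas phase; in this class one molecule becomes another. In electronic energy the reaction energy is -43.1 kcal/mol, with zero-point energy -41.3 kcal/mol: this step's correction comes to +1.8 kcal/mol. Every vibration keeps some energy even at absolute zero, its zero-point energy; no molecule is gained or lost here, so the correction reflects stiffer or softer vibrations, not more or fewer of them. Over all 14,077 computed steps in which one molecule becomes another, whatever their class, none larger than 26 non-hydrogen atoms, the median correction is 0.0 kcal/mol, four in five from -0.9 kcal/mol to +1.8 kcal/mol; so a step of no known class is estimated by its electronic reaction energy unchanged, with 1.8 kcal/mol as the margin. +1.9 kcal/mol is the median correction of 99 counted steps of this one class; four in five of them lie from +1.6 kcal/mol to +2.1 kcal/mol; this step lies inside that range. To estimate the reaction energy with zero-point energy of a further step of this class, add 1.9 kcal/mol to its electronic reaction energy and allow 0.3 kcal/mol, as far as that range reaches from the median; such a margin covers the correction alone and says nothing of how accurate either reaction energy is. Worked on this step, the rule by the count of molecules keeps -43.1 kcal/mol; computed: -41.3 kcal/mol; 1.8 kcal/mol apart, inside the count's margin of 1.8 kcal/mol. With the class known, -43.1 kcal/mol plus 1.9 kcal/mol comes to -41.2 kcal/mol, which leaves 0.1 kcal/mol to the computed -41.3 kcal/mol, inside the class's margin of 0.3 kcal/mol; the nearer estimate is the class's. B3LYP-D3(BJ)/def2-SVP puts this step's electronic reaction energy too high: on the same geometries ωB97M-V/def2-TZVP gives -52.6 kcal/mol.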